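Read `C[C:6](=[O:4])[CH:3]=[C:2]=[O:1].COC(=O)[CH:8]=[O:10]>>COC(=O)[C@H:8]1[O:4][C:6](C)=[CH:3][C:2](=[O:1])[O:10]1` for the bonds that have to be made: O4-C8 and C2-O10. As drawn, from left to right, this step is a [4+2] cycloaddition of an alpha-oxoketene with a carbonyl compound to a 1,3-dioxin-4-one.

The alpha-oxoketene is `C[C:6](=[O:4])[CH:3]=[C:2]=[O:1]`. Its ketone carbon C6 bears a methyl group and is double-bonded to O4. C6 is joined to C3, a carbon with one hydrogen, and C3 is double-bonded to C2, which is double-bonded in turn to O1. The carbonyl compound is `COC(=O)[CH:8]=[O:10]`, an aldehyde: C8 carries one hydrogen and a methyl ester group and is double-bonded to O10. The product is `COC(=O)[C@H:8]1[O:4][C:6](C)=[CH:3][C:2](=[O:1])[O:10]1`, with one six-membered ring. In that ring O4 links C6 to C8, and O10 links C8 to C2. On the way there, O4-C6 drops to a single bond, C8-O10 drops to a single bond, C3-C2 drops to a single bond, and C6-C3 rises to a double bond. No atom leaves its partner, and the drawing shows no bond lost outright. In the product, C2 is a ring carbonyl carbon, bound to C3 and O10 and double-bonded to O1. C8 bears O4, O10, its hydrogen and the ester group, and it is a stereocentre as drawn. C6 bears the methyl group, O4 and C3.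

A reaction energy is the difference between the separate, relaxed molecules of the two sides; the two levels differ in how the energy is computed, not in the structures: the geometries are those of B3LYP-D3(BJ)/def2-SVP; the energies are electronic, in the gas phase. This step's reaction energy is -32.7 kcal/mol at B3LYP-D3(BJ)/def2-SVP and -25.9 kcal/mol at B3LYP-D3(BJ)/def2-TZVP; the shift is +6.8 kcal/mol. Over 473 counted steps of this class, the shift has a median of +7.6 kcal/mol, eight of ten from +6.4 kcal/mol to +9.2 kcal/mol; among those counted, this step lies inside that span. Given a further step of the class, the reaction energy at B3LYP-D3(BJ)/def2-TZVP is estimated as the one at B3LYP-D3(BJ)/def2-SVP plus 7.6 kcal/mol, usually to within 1.6 kcal/mol (how far that span reaches from its median); it is the shift's spread that the margin measures: how near either level comes to the true value is another matter. Worked on this step, -32.7 kcal/mol plus 7.6 kcal/mol makes -25.1 kcal/mol, where B3LYP-D3(BJ)/def2-TZVP gives -25.9 kcal/mol, a gap of 0.8 kcal/mol, inside the margin.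

How often such an estimate holds was counted on some computed cases of the class; for further cases it may hold less often.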